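As drawn, the three-atom partner `[CH:4]#[N+:2][NH-:5]` carries only hydrogen: one on its carbon end C4 and one on its nitrogen end N5, with N2 between them. The alkene `CC(C)(C)[CH:1]=[CH2:3]` bears a tert-butyl group on C1, while C3 is a plain methylene end. In the product `CC(C)(C)[C@H:1]1[CH:4]=[N:2][NH:5][CH2:3]1` a ring of five atoms has closed. C4-C1 forms and N5-C3 forms, C4-N2 drops from a triple to a double bond, and C1-C3 drops to a single bond. The tert-butyl group therefore sits on one of the two carbons of the new carbon-carbon bond.

From the structures alone, the forecaster reasoned that an unsubstituted dipole of this kind should be very reactive. It thought that joining C4 to the substituted carbon was the mismatched orientation, and that the tert-butyl group next to the forming bond would push the barrier up. For the reaction energy the forecaster argued that trading two pi bonds for two sigma bonds should release a great deal of energy.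

A convention is needed before any value is quoted: energies are given in electronic energy at ωB97M-V/def2-TZVP//B3LYP-D3(BJ)/def2-SVP in the gas phase, unless something else is named, and a barrier is counted from the separated molecules. For this saddle point the calculation gives a barrier in electronic energy above the separated molecules at ωB97M-V/def2-TZVP//B3LYP-D3(BJ)/def2-SVP in the gas phase that comes to 9.2 kcal/mol. On the height of the climb, the blind forecast of 13.0 kcal/mol for the barrier in electronic energy above the separated molecules at ωB97M-V/def2-TZVP//B3LYP-D3(BJ)/def2-SVP in the gas phase came out 3.8 kcal/mol too high. The overall change is a reaction energy of -67.1 kcal/mol in electronic energy between the separate, relaxed molecules of the two sides at ωB97M-V/def2-TZVP//B3LYP-D3(BJ)/def2-SVP in the gas phase. The blind forecast of -55.0 kcal/mol for the reaction energy in electronic energy between the separate, relaxed molecules of the two sides at ωB97M-V/def2-TZVP//B3LYP-D3(BJ)/def2-SVP in the gas phase came out 12.1 kcal/mol too high.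

The same saddle point carries other values once the kind of energy is changed. With vibrations at their ground level, going from electronic energy to electronic energy with zero-point energy at B3LYP-D3(BJ)/def2-SVP in the gas phase raises the barrier, counted from the separated molecules, by 1.3 kcal/mol. For the thermal step, going from electronic energy to enthalpy at B3LYP-D3(BJ)/def2-SVP in the gas phase moves the barrier, counted from the separated molecules, by 0.6 kcal/mol, which counts as about the same. The free energy is a different matter, and here one finds a barrier in free energy (harmonic, 1 atm) above the separated molecules at ωB97M-V/def2-TZVP//B3LYP-D3(BJ)/def2-SVP in the gas phase that comes to 22.1 kcal/mol. With the low modes treated otherwise, the result is a barrier in free energy (low modes after Grimme, 1 atm) above the separated molecules at ωB97M-V/def2-TZVP//B3LYP-D3(BJ)/def2-SVP in the gas phase that comes to 22.5 kcal/mol. The standard state of a free energy fixes the concentration or pressure at which each species is counted, and for dissolved species the usual choice is a molar concentration instead of the pressure of an ideal gas. In that molar convention the harmonic value is a barrier in free energy (harmonic, 1 M) above the separated molecules at ωB97M-V/def2-TZVP//B3LYP-D3(BJ)/def2-SVP in the gas phase that comes to 20.2 kcal/mol.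

There remains the starting point of the count. The two partners form a complex on their way to the saddle point, and from it the calculation yields a barrier in electronic energy above the complex of the two partners at ωB97M-V/def2-TZVP//B3LYP-D3(BJ)/def2-SVP in the gas phase that comes to 13.3 kcal/mol. At the level of the geometries, counted from the complex of the two partners the barrier in electronic energy at B3LYP-D3(BJ)/def2-SVP in the gas phase is 6.1 kcal/mol higher than counted from the separated molecules. Keep basis-set superposition in mind: with a double-zeta basis, partners that sit close use each other's basis functions, so the complex and the saddle point both come out a few kcal/mol too low relative to the separated molecules.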